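`CCOC(=O)[C:10]1=[CH:1][CH2:9][S:6](=O)(=O)[CH2:4][CH:2]=[C:8]1C>>CCOC(=O)/[C:10]([CH:1]=[CH2:9])=[C:8](\C)[CH:2]=[CH2:4].O=[S:6]=O`

`CC[C:10]1=[CH:1][CH2:9][S:6](=O)(=O)[CH2:4][CH:2]=[C:8]1C>>CC/[C:10]([CH:1]=[CH2:9])=[C:8](\C)[CH:2]=[CH2:4].O=[S:6]=O`

Read from left to right, both reactions drawn here are of one class: each is a cheletropic loss of sulfur dioxide from a 2,7-dihydrothiepine 1,1-dioxide to a hexa-1,3,5-triene whose middle double bond is cis along the chain.

What stays the same in the ethoxycarbonyl member and the ethyl member is the skeleton: a seven-membered ring of one sulfur atom and six carbon atoms. Within that ring, S6 carries two oxygen atoms and is bonded to the methylene carbons C9 and C4. C9 is joined to C1 and C1 to C10; on the other side, C4 is joined to C2 and C2 to C8. The bond between C10 and C8 closes the ring. As drawn, C1-C10 and C8-C2 are the two ring double bonds, and a methyl group stands on C8 in each reactant.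

Two bonds break, C9-S6 and C4-S6, and S6 departs with its two oxygen atoms. No bond forms between atoms that were unbonded in the reactant. Along the carbon chain, C1-C10 drops to a single bond, as does C8-C2, while C9-C1, C10-C8 and C2-C4 each rise to a double bond.

The one group that is changed stands on C10: an ethoxycarbonyl group in the ethoxycarbonyl member, an ethyl group in the ethyl member. C10 is bonded neither to S6 nor to C9 or C4; C1 lies between C10 and C9. No bond of C10 breaks, but C10 is an end of both C1-C10 and C10-C8.

The products are sulfur dioxide, common to both reactions, and an open-chain triene whose ends are C9 and C4. Its middle double bond, C10-C8, carries the methyl group on C8 and the changed group on C10.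

The energies in both media rest on the geometries optimised in the gas phase; electronic energy and the level B3LYP-D3(BJ)/def2-SVP hold for every barrier here; the zero of both barriers is the reactant at its lowest located minimum; which barrier is the lower is said only for gaps over 1.0 kcal/mol.

For the ethoxycarbonyl member the barrier in the gas phase is 22.6 kcal/mol, for the ethyl member it is 23.7 kcal/mol: the two lie 1.1 kcal/mol apart, and the ethoxycarbonyl member has the lower barrier.

The ethoxycarbonyl member's barrier stands at 24.0 kcal/mol and the ethyl member's at 24.8 kcal/mol in a conductor-like polarizable continuum model of acetonitrile; at 0.8 kcal/mol apart the two are too close to call.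

Going from the gas phase to the conductor-like model of acetonitrile, the barrier of the ethoxycarbonyl member moves by +1.4 kcal/mol, that of the ethyl member by +1.1 kcal/mol; taken as the ethyl member's barrier less the ethoxycarbonyl member's, the gap is +1.1 kcal/mol in the gas phase and +0.8 kcal/mol in the conductor-like model of acetonitrile, a move of 0.3 kcal/mol.

Across 128 counted pairs of 92 reactions in this class, 1.2 kcal/mol is the median size of a barrier's move and 0.3 kcal/mol that of a gap's; eight of ten gaps move by 0.6 kcal/mol or less; among the 67 pairs with a called gap in the gas phase the order is the same in the conductor-like model of acetonitrile for 61, the other way round for none and too close to call for 6; this pair is one of those counted.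

As for a further pair of this class, carry the gap over from the gas phase to the conductor-like model of acetonitrile unchanged and allow 0.6 kcal/mol, which covers eight cases of ten; a barrier by itself moves by 1.2 kcal/mol in the median, at least twice as far as a gap (0.3 kcal/mol); these numbers are on the change of medium alone, not on how true the continuum model is.

Worked on this pair: a move of 0.3 kcal/mol, within the 0.6 kcal/mol that eight of ten keep; and the order that is called in the gas phase cannot be called in the conductor-like model of acetonitrile.

How often such an estimate holds was counted on some computed cases of the class; for further cases it may hold less often.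

On the same geometries the more reliable ωB97M-V/def2-TZVP gives gas-phase barriers of 39.8 kcal/mol for the ethoxycarbonyl member and 40.8 kcal/mol for the ethyl member.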